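The bonds to make and to break can be read straight off the drawing: `C/[C:6](c1ccccc1)=[S+:9]\[O-:7].FC(F)(F)[C:8]#[CH:2]>>C[C@:6]1(c2ccccc2)[S:9][O:7][CH:2]=[C:8]1C(F)(F)F`. Two new bonds are needed. C6-C8 forms between the carbon of the sulfur compound and the alkyne carbon that carries the substituent, and O7-C2 forms between the oxygen of the sulfur compound and the alkyne carbon that carries hydrogen. No bond comes apart entirely, but two drawn multiple bonds lose order: C6-S9 drops to a single bond, and C8-C2 drops from a triple to a double bond. S9 and O7 stay joined to each other in the drawing.

Now the two starting materials. The sulfur partner, `C/[C:6](=[S+:9]\[O-:7])c1ccccc1`, is a small molecule with a carbon-sulfur double bond and an oxygen on the sulfur. It is drawn with a positive charge on S9 and a negative charge on O7. C6 carries a methyl group and a phenyl group; the methyl group is drawn cis to O7 and the phenyl group trans to it. The other partner, `[CH:2]#[C:8]C(F)(F)F`, is a terminal alkyne. Its C8 carries the trifluoromethyl group, and its C2 carries a single hydrogen.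

The product, `C[C@:6]1(c2ccccc2)[S:9][O:7][CH:2]=[C:8]1C(F)(F)F`, is a neutral compound with no formal charges. Its ring has five atoms: one sulfur, one oxygen and three carbons. Going round it, C6 is bonded to S9, S9 to O7, O7 to C2, C2 to C8 and C8 back to C6. Methyl and phenyl both stay on C6, which now also holds S9 and C8 and is drawn as a stereocentre. The trifluoromethyl group stays on C8, at one end of the ring double bond, right next to C6. The hydrogen stays on C2, at the other end, next to O7.

For this reaction's class there is a card, counted over 33 reactions that we computed ourselves; as drawn, each is a 1,3-dipolar cycloaddition of a sulfine (a thiocarbonyl oxide) to an alkyne, and each has a path that joins its two ends; all of them are computed here along the path that bonds the substituted carbon of the alkyne to the carbon end of the dipole, and vary in the group trans to the oxygen on the thiocarbonyl S-oxide's methyl-bearing carbon and in the group on the triple bond; the same holds of this reaction, which is not one of them. A barrier counts from the separated molecules; all energies are electronic, at ωB97M-V/def2-TZVP//B3LYP-D3(BJ)/def2-SVP in the gas phase. The card's median barrier, 19.5 kcal/mol, serves as the estimate for this reaction; eight of ten of the card's barriers lie between 17.0 kcal/mol and 23.7 kcal/mol. How far such an estimate carries, the members show: left out in turn and given the median of the others, they are missed by 1.9 kcal/mol on the mean; for 64% of them the estimate lies within two kcal/mol. Calculated, this reaction's barrier is 17.2 kcal/mol. That lies inside the span of the card's middle eight tenths. At 2.3 kcal/mol too high, the estimate's miss is about as large as the card's mean error of 1.9 kcal/mol. At the saddle point, C6-C8 measures 2.32 Å to 2.54 Å in eight of ten of the card's reactions; the estimate, their median, is 2.41 Å, the calculated length 2.41 Å, 0.00 Å apart; O7-C2 measures 1.90 Å to 2.04 Å in eight of ten of the card's reactions; the estimate, their median, is 1.97 Å, the calculated length 1.98 Å, 0.01 Å apart. C6-C8 is the longer of the two forming bonds in the card's estimate and in the calculation alike. Judged by how far the bond changes have come, the transition state is early.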